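Start with what you can read off the drawing, the groups that sit on or next to the reacting atoms: `[BH3-:9][NH3+:4].Fc1cc(F)cc(C[CH:7]=[O:8])c1>>[BH2:9][NH2:4].Fc1cc(F)cc(C[CH2:7][OH:8])c1`. What stands on the left? One partner is `[BH3-:9][NH3+:4]`, a boron bonded to a nitrogen, with three hydrogens on each of the two atoms. The drawing puts a formal negative charge on B9 and a formal positive charge on N4. Apart from those hydrogens and each other, B9 and N4 carry nothing. The other partner is the aldehyde `[O:8]=[CH:7]Cc1cc(F)cc(F)c1`. Its carbonyl carbon C7 carries one hydrogen and a methylene group, and O8 is bonded to C7 alone. And what stands next to C7? That methylene carbon, which joins C7 to a benzene ring. The ring bears two fluorines, each meta to the chain and meta to the other.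

The step drawn here, read from left to right, is a transfer of two hydrogens from an amine borane to a carbonyl group.

Which atoms take part, then? Follow the labels from left to right. H9 starts as one of the hydrogens on B9, and H4 starts as one of the hydrogens on N4. On the right, the former H9 stands on C7 and the former H4 stands on O8. You can now name the bonds: H9-C7 forms and H4-O8 forms, while B9-H9 breaks and H4-N4 breaks. That makes two bonds formed and two broken. C7-O8 drops to a single bond.

What do the products look like? C7 now carries two hydrogens, its own and the former H9, along with the methylene group, and O8 has become a hydroxyl oxygen. This gives the alcohol `OCCc1cc(F)cc(F)c1`, with its chain, ring and two fluorines as they were drawn in the aldehyde. The other product is `[BH2:9][NH2:4]`: B9 and N4 are still joined, each with two hydrogens, and the drawing shows no formal charges on them. Where do the two moving hydrogens come from, and where do they go? They leave two neighbouring atoms of one molecule, boron and nitrogen, and they arrive on two neighbouring atoms of the other, carbon and oxygen.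

Counted from the complex of the two partners, the energies are electronic, at B3LYP-D3(BJ)/def2-SVP in the gas phase; how far a bond has come is measured by the share made of its change in Wiberg bond order from end to end of the path. 8.4 kcal/mol is the barrier, -19.1 kcal/mol the reaction energy. At the saddle point H4-O8 measures 1.38 Å (bond order 0.28), H9-C7 measures 1.38 Å (bond order 0.43), H4-N4 measures 1.14 Å (bond order 0.61) and B9-H9 measures 1.37 Å (bond order 0.51). On the mean the four forming and breaking bonds have come 38% of their way at the saddle point; the 97 steps of its class computed alike show a median of 38%, eight of ten between 35% and 41%: this step lies inside that span. Of these steps the half with a reaction energy of -15.3 kcal/mol or under has its saddle points at a median of 38%, the other half at 39%: within a point of each other: in this class the two halves do not part; this step is of the more downhill half. Its class beside two others computed alike, in the order of their median reaction energies; each gives that median and the median of how far the bonds have come at the saddle points: an addition of a singlet carbene to an alkyne (a cyclopropene forms), 45 steps: -66.8 kcal/mol, 26%; this step's class, 97 steps: -15.3 kcal/mol, 38%; a [2+2] cycloreversion of a beta-lactone to a ketene and a carbonyl compound, 143 steps: +25.4 kcal/mol, 62%. Within 3 points of the median of this step's class: there lie eight of ten or more of its steps, and so much a next step of the class has to allow for.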